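`COC(OC)[N+:6](=[CH2:9])[B-:7](F)(F)[CH2:4]/[CH:5]=[CH:3]/C>>COC(OC)[N:6]([CH2:9][C@H:3](C)[CH:5]=[CH2:4])[B:7](F)F`

`CC(C)[N+:6](=[CH2:9])[B-:7](F)(F)[CH2:4]/[CH:5]=[CH:3]/C>>CC(C)[N:6]([CH2:9][C@H:3](C)[CH:5]=[CH2:4])[B:7](F)F`

Each of the two reactions drawn here, read from left to right, is a transfer of the allyl group from boron to the imine carbon within the adduct of an allylborane with an imine, over a ring of six, giving an aminoborane.

The single change between the two structures is the group on N6: in the dimethoxymethyl member it is a carbon bearing one hydrogen and two methoxy groups, in the isopropyl member a carbon bearing one hydrogen and two methyl groups. The rest of each reactant is the same. N6 carries the formal positive charge, is double-bonded to the methylene carbon C9 and is bonded to B7, which carries the formal negative charge and two fluorines. B7 also holds the methylene carbon C4, joined to C5; C5 is double-bonded, trans as drawn, to C3, which bears a methyl group. In both members the new bond C3-C9 forms and C4-B7 breaks, C5-C4 rises to a double bond, C3-C5 drops to a single bond and N6-C9 drops to a single bond. The changed group stands outside the ring of the reacting atoms C3, C5, C4, B7, N6 and C9: its carbon is attached to N6, the neighbour of C9, which gains a bond, and of B7, which loses one. Each product is a neutral aminoborane: N6 bears the group from the reactant, the difluoroboryl group at B7 and C9, and C9 is joined to C3, a stereocentre holding a methyl group, a hydrogen and the vinyl group made of C5 and C4.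

Two barriers that lie 1.0 kcal/mol or less apart count as too close to call; the barriers are given at B3LYP-D3(BJ)/def2-SVP, in the gas phase, all of them; the geometries come from B3LYP-D3(BJ)/def2-SVP for both kinds of energy, the harmonic frequencies from the same level; for either member a barrier is the height above the reactant at its lowest located minimum; a free energy here means 298.15 K and an ideal gas at 1 atm for every molecule. Each member's transition state is a boat; the chair paths are not compared here.

In electronic energy, the dimethoxymethyl member has a barrier of 8.7 kcal/mol and the isopropyl member one of 14.1 kcal/mol: the dimethoxymethyl member has the lower barrier, by 5.4 kcal/mol.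

The dimethoxymethyl member comes to a barrier of 10.5 kcal/mol in free energy, the isopropyl member to one of 15.9 kcal/mol; between the two lies a gap of 5.4 kcal/mol, the dimethoxymethyl member being the lower.

The barriers move by +1.8 kcal/mol for the dimethoxymethyl member and by +1.8 kcal/mol for the isopropyl member between electronic energy and free energy; the gap, the isopropyl member's barrier less the dimethoxymethyl member's, stays at +5.4 kcal/mol: unchanged to the tenth.

Over 182 counted pairs, made of 134 reactions of this class, a barrier's move has a median size of 1.6 kcal/mol, a gap's move one of 0.3 kcal/mol, and eight of ten gaps move by no more than 0.6 kcal/mol; where the gap is called in electronic energy, in 117 pairs, the order holds in free energy in 106, turns in none and is too close to call in 11; the class's count takes in this pair too.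

For a further pair of this class, the estimate of the gap in free energy is the gap in electronic energy, to within 0.6 kcal/mol in eight cases of ten; a barrier by itself moves by 1.6 kcal/mol in the median, at least twice as far as a gap (0.3 kcal/mol); these numbers are on the change of the kind of energy alone, not on how true the harmonic treatment is.

The gap of this pair moves by 0.0 kcal/mol, which lies within the 0.6 kcal/mol that covers eight cases of ten; the pair's order holds: the dimethoxymethyl member has the lower barrier in electronic energy and in free energy.

How often such an estimate holds was counted on some computed cases of the class; for further cases it may hold less often.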